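The reactant `O=[S@:7]1[CH2:6][C:2](Cl)=[CH:1][CH2:8][O:3]1` is a six-membered ring in which S7 and O3 stand next to each other. S7 bears one further oxygen outside the ring and is bonded to the methylene carbon C6. O3 is bonded to the other methylene carbon, C8. Between the two methylene groups lies the ring's one double bond, C2-C1, and C2 carries the chlorine atom; C1 carries a hydrogen. The chlorine thus sits one carbon away from the carbon-sulfur bond and two carbons away from the carbon-oxygen bond.

The products are `O=[S:7]=[O:3]` and `[CH2:8]=[CH:1][C:2](=[CH2:6])Cl`. Reading one side against the other, C6-S7 breaks and C8-O3 breaks. C6-C2 rises to a double bond, and C1-C8 rises to a double bond as well. C2-C1 drops to a single bond, and O3-S7 rises to a double bond. All the reacting atoms are members of the ring already, and in the calculation the reacting atoms form a ring of six atoms at the transition state, of the exo shape.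

Several things are open. Does the ring come apart in a single passage, or does the path rest on the way? Where along the bond changes does the transition state lie? How high is the barrier? And where do the carbon-sulfur and the carbon-oxygen bond each stand at the two ends of the stretch?

Two conventions are needed for what comes next. For the energies, the level is B3LYP-D3(BJ)/def2-SVP in the gas phase and the energies are given in electronic energy, unless something else is named; a barrier is counted from the minimum at the reactant end of the path. For the bonds, by bond order is meant the Wiberg bond order in the IAO basis, by charge the IAO charge.

On the course of the path, the path runs in one stage. The place to begin is the reactant end of the stretch, with the two ring bonds that are to be given up: at 2% of the stretch of the path in which the bonds change the electronic energy at B3LYP-D3(BJ)/def2-SVP in the gas phase is 4.1 kcal/mol above the minimum at the reactant end of the path, with C6-S7 at 1.92 Å (bond order 0.78), C8-O3 at 1.45 Å (0.91).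

The next thing to look for is where each of these two bonds passes the midpoint of its own change. For the bond to sulfur, C6-S7 reaches half of its change at 48% of the stretch of the path in which the bonds change. For the bond to oxygen, C8-O3 reaches half of its change at 46% of that stretch.

As for the saddle point, the transition state lies at 50% of that stretch, and judged by how far the bond changes have come, the transition state is central. The computed path has a 21.1 kcal/mol barrier in electronic energy above the minimum at the reactant end of the path at B3LYP-D3(BJ)/def2-SVP in the gas phase. A single-point energy on the same geometries gives a 26.1 kcal/mol barrier in electronic energy above the minimum at the reactant end of the path at ωB97M-V/def2-TZVP//B3LYP-D3(BJ)/def2-SVP in the gas phase.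

What remains is the product end, where the question is what is still left between the two fragments: at 100% of the stretch of the path in which the bonds change the electronic energy at B3LYP-D3(BJ)/def2-SVP in the gas phase is 11.6 kcal/mol above the minimum at the reactant end of the path, with C6-S7 at 2.77 Å (bond order 0.10), C8-O3 at 2.67 Å (0.04).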